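How close do the two ends of this open chain stand at the top of the step? Let us put the step on the board: `CO/[C:8](=[N:3]\C)[N-:2][N+:6]#[C:7]c1ccncc1>>CO[c:8]1[n:3](C)[c:7](-c2ccncc2)[n:6][n:2]1`. As drawn, from left to right, this step is a ring closure of an N-imidoyl nitrile imine to a 4H-1,2,4-triazole.

We read the left side along the chain. C8 carries the methoxy group, a double bond to N3 and a single bond to N2. N3 carries a methyl group, and it is one end of the chain. N2 bears the formal negative charge and is joined to N6, which bears the formal positive charge. N6 is tied by a triple bond to C7, the other end of the chain, and C7 carries the pyridine ring.

Now the right side. C7-N3 forms, and a five-membered ring closes. No bond breaks in the drawing. C8-N3 drops to a single bond, and N2-C8 rises to a double bond. C7-N6 is a triple bond on the left and a member of the ring on the right.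

So we have three things to ask. How long is the new bond at the saddle point? How far have the neighbouring bonds in the chain moved by then? And what happens to the charges on the two atoms that meet?

The optimised structure has C7-N3 measuring 2.48 Å at the transition state, and the ring in the product has C7-N3 measuring 1.39 Å at the product end of the path.

The bond orders are of Wiberg's kind, in the IAO basis and the charges are IAO charges, at B3LYP-D3(BJ)/def2-SVP. C7-N3 stands at 12% of its change in bond order at the transition state. At the C7 end of the chain we read C7-N3 with a bond order of 0.17 and C7-N6 with a bond order of 2.18. On the C8 side stand C8-N3 with a bond order of 1.67 and N2-C8 with a bond order of 1.11. This is an early transition state.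

Let us look at the two meeting atoms. The calculation places 0.09 e on C7 at the reactant end of the path, then 0.15 e on C7 at the transition state. The other end of the new bond shows -0.40 e on N3 at the reactant end of the path, then -0.38 e on N3 at the transition state.

What remains is the energy: what does it cost to reach this point, and where does the step end? The level is B3LYP-D3(BJ)/def2-TZVP//B3LYP-D3(BJ)/def2-SVP in the gas phase, the energies are given in enthalpy and a barrier is counted from the reactant at its lowest located minimum, unless something else is named. The calculation arrives at a barrier that comes to 4.8 kcal/mol in enthalpy above the reactant at its lowest located minimum at B3LYP-D3(BJ)/def2-TZVP//B3LYP-D3(BJ)/def2-SVP in the gas phase. For the whole step, the computed result is a reaction energy that comes to -48.1 kcal/mol in enthalpy between the reactant and the product, each at its lowest located minimum at B3LYP-D3(BJ)/def2-TZVP//B3LYP-D3(BJ)/def2-SVP in the gas phase. On the same geometries the more reliable ωB97M-V/def2-TZVP gives this step a reaction energy of -57.9 kcal/mol in enthalpy.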